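Made and broken in `O=[N+]([O-])c1cccc([C:3](=[CH:9]/[CH:7]=[CH2:11])/[CH:4]=[CH:2]\[CH3:8])c1>>O=[N+]([O-])c1cccc([C:3](/[CH:9]=[CH:7]\[CH3:11])=[CH:4]/[CH:2]=[CH2:8])c1`: H8-C11 has to be made, H8-C8 has to be broken. The step drawn here, read from left to right, is a [1,7]-sigmatropic hydrogen shift.

Notes on the reactant. It is an open chain of seven carbons, read in the order C8, C2, C4, C3, C9, C7, C11. C8 is a methyl carbon, and H8 is one of its three hydrogens. C11 is a methylene end with two hydrogens. In between stand three conjugated double bonds: C4 with C2, C3 with C9, C7 with C11. C2, C4, C9 and C7 carry one hydrogen each. C3 is the middle atom of the chain and has no hydrogen; it bears a phenyl ring with a nitro group meta to the chain.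

Every chain bond changes its order. C8-C2 rises to a double bond, C4-C3 rises to a double bond, and C9-C7 rises to a double bond. C2-C4 drops to a single bond, C3-C9 drops to a single bond, and C7-C11 drops to a single bond. No carbon-carbon bond forms or breaks outright, and the nitrophenyl group stays on C3.

New in the product: C11 is a methyl carbon holding the former H8, C8 is a methylene end with two hydrogens, and C3 is double-bonded to C4. Without labels the product is `C=C/C=C(\C=C/C)c1cccc([N+](=O)[O-])c1`, the same string as the reactant `C=C/C=C(\C=C/C)c1cccc([N+](=O)[O-])c1`; the labels are the one thing that tells the two chain ends apart.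

Barriers from the reactant at its lowest located minimum, in electronic energy, in the gas phase, on geometries optimised at B3LYP-D3(BJ)/def2-SVP. 21.7 kcal/mol at B3LYP/def2-SVP, 21.0 kcal/mol at B3LYP-D3(BJ)/def2-SVP: this step's barrier moves by -0.7 kcal/mol between the two. The class's own record, 210 steps computed alike: a median move of -2.5 kcal/mol, eight of ten from -4.8 kcal/mol to -1.0 kcal/mol: this step lies over the upper end of that span. The barrier at B3LYP/def2-SVP with the class's median added came within 2.3 kcal/mol of the barrier at B3LYP-D3(BJ)/def2-SVP in eight of ten or more of these steps: allow for as much on a next step of the class. For this step the sum is 19.2 kcal/mol and the barrier at B3LYP-D3(BJ)/def2-SVP 21.0 kcal/mol: 1.8 kcal/mol apart, within the allowance; the allowance is the longer of the span's two sides, so a step beyond the span's nearer end can still lie within the allowance; with nothing added the two barriers lie 0.7 kcal/mol apart; this step is itself among the 210 steps counted.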